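`C[N+:6](=[CH2:7])[CH2-:3].COC(OC)[C:1]#[C:2]C`

Five atoms make up the ring on the board today: C3, N6 and C7 from one partner, C1 and C2 from the other. Let us write the whole thing out, `C[N+:6](=[CH2:7])[CH2-:3].COC(OC)[C:1]#[C:2]C>>COC(OC)[C:1]1=[C:2](C)[CH2:7][N:6](C)[CH2:3]1`, and read it slowly. The step drawn here, read from left to right, is a 1,3-dipolar cycloaddition of an azomethine ylide to an alkyne.

In `[CH2:7]=[N+:6]([CH2-:3])C` we have N6 in the middle, carrying a methyl group and the formal positive charge. C7 is a methylene end joined to N6 by a double bond, and C3 is the other methylene end, joined to N6 by a single bond and carrying the formal negative charge. In `C[C:2]#[C:1]C(OC)OC` the triple bond runs between C1 and C2. C2 carries a methyl group, and C1 carries a carbon with two methoxy groups on it. Now we look across to `COC(OC)[C:1]1=[C:2](C)[CH2:7][N:6](C)[CH2:3]1`. Two bonds form, C7-C2 and C3-C1, so the five atoms close into a ring. C7-N6 drops to a single bond. C1 and C2 are joined by a double bond in that ring, with the methyl group still on C2.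

For the walk along the path, energies are given in electronic energy at B3LYP-D3(BJ)/def2-SVP in the gas phase and a barrier is counted from the complex of the two partners, unless something else is named. Bond orders are Wiberg bond orders in the IAO basis. Two matters stay open for us: where the transition state lies, and how C7-C2 and C3-C1 keep time with each other.

We start with our fingers on two pairs of atoms, C7 with C2 and C3 with C1. The point at 26% of the stretch of the path in which the bonds change has an electronic energy at B3LYP-D3(BJ)/def2-SVP in the gas phase of 4.4 kcal/mol above the complex of the two partners, with 2.58 Å for C7-C2 (bond order 0.16), 2.54 Å for C3-C1 (0.16).

Where does the transition state lie? 29% of the stretch of the path in which the bonds change lies before the transition state. The calculation puts the climb to it at a barrier of 4.5 kcal/mol at B3LYP-D3(BJ)/def2-SVP in the gas phase, in electronic energy, above the complex of the two partners. Beside that stands a barrier of 5.3 kcal/mol at ωB97M-V/def2-TZVP//B3LYP-D3(BJ)/def2-SVP in the gas phase, in electronic energy, above the complex of the two partners. How far have the bond changes come there? Judged by how far the bond changes have come at the transition state, 18% on average (under 40% early, over 60% late), the transition state is early; the per cent of the stretch says where it lies on the way, which is another measure.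

Now to the pair of new bonds at that saddle point. Which of C7-C2 and C3-C1 has come further at the transition state? C7-C2 and C3-C1 are about equally far along at the transition state. And along the whole stretch, do C7-C2 and C3-C1 change together or one after the other? Along the path C7-C2 and C3-C1 change together. C7-C2 reaches half of its change at 53% of the stretch of the path in which the bonds change, and C3-C1 reaches half of its change at 54% of that stretch. Along the path the bonds change in one stage.

Our fingers return to C7 with C2 and C3 with C1. The point at 99% of the stretch of the path in which the bonds change has an electronic energy at B3LYP-D3(BJ)/def2-SVP in the gas phase of 57.4 kcal/mol below the complex of the two partners, with 1.57 Å for C7-C2 (bond order 0.96), 1.58 Å for C3-C1 (0.95). At 99% of that stretch the path is not yet at its end: the energy there lies 21.6 kcal/mol above the minimum at the product end of the path. The calculation gives a reaction energy of -79.0 kcal/mol at B3LYP-D3(BJ)/def2-SVP in the gas phase, in electronic energy, between the minima at the two ends of the path.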